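How does this ketene add to the aldehyde, and what happens to each bond on the way to the four-membered ring?

Let us start with what the drawings tell us. In `CO[C:5](C)=[C:7]=O`, C5 carries a methyl group and a methoxy group, and it is joined by a double bond to C7. C7 is the central ketene carbon, with a double bond to its own oxygen as well. In `COCC[CH:1]=[O:9]`, the aldehyde carbon C1 carries a hydrogen and a methoxyethyl chain, and it is joined by a double bond to O9. The product `COCC[C@@H:1]1[O:9][C:7](=O)[C@:5]1(C)OC` holds a four-membered ring. Two bonds must form, C5-C1 and C7-O9. C5-C7 drops to a single bond, and so does C1-O9.

Now, what might one predict from these structures alone? The forecaster reasoned that O9 would be the better nucleophile and that C7 would be the electrophilic site. It expected O9 to attack C7 first. C5 should then become enolate-like and close onto C1. The forecaster thought the methoxy group on C5 would leave that ordering unchanged. It concluded that both new bonds would form across a single barrier with no intermediate. The transition state should lie halfway between reactant and product. The forecaster pictured a zwitterion-like structure there. The forecaster argued that the angle of approach and a moderately nucleophilic aldehyde oxygen would set the height of the barrier.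

With that in mind, we can walk along the path, and we need two conventions to do it. For the energies, barriers are counted from the complex of the two partners; unless something else is named they are given in electronic energy, in the gas phase, at B3LYP-D3(BJ)/def2-SVP. For the bonds, by bond order is meant the Wiberg bond order in the IAO basis, by charge the IAO charge.

So where on the path is the summit? The transition state lies at 37% of the stretch of the path in which the bonds change. The two new bonds are the thing to inspect at this spot: at 37% of the stretch of the path in which the bonds change the electronic energy at B3LYP-D3(BJ)/def2-SVP in the gas phase is 19.2 kcal/mol above the complex of the two partners, with C5-C1 at 2.54 Å (bond order 0.27), C7-O9 at 1.55 Å (0.68). The summit of the path is a barrier of 19.2 kcal/mol in electronic energy above the complex of the two partners at B3LYP-D3(BJ)/def2-SVP in the gas phase. Beside it stands a barrier of 23.5 kcal/mol in electronic energy above the complex of the two partners at ωB97M-V/def2-TZVP//B3LYP-D3(BJ)/def2-SVP in the gas phase. On the height, the blind forecast of 27.0 kcal/mol for the barrier in electronic energy above the complex of the two partners at B3LYP-D3(BJ)/def2-SVP in the gas phase was 7.8 kcal/mol too high. The blind forecast that the transition state would be central holds: judged by how far the bond changes have come, the transition state is central.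

Do the two new bonds move together, or one after the other? Compare them at the summit: C7-O9 is further along than C5-C1 at the transition state. A second way to see it is to ask where each bond reaches its midpoint. C7-O9 is half changed at 30% of the stretch of the path in which the bonds change. Likewise, C5-C1 is half changed at 57% of that stretch. Concerning the sequence, the blind forecast that C7-O9 would change before C5-C1 along the path holds: along the path C7-O9 changes before C5-C1.

Now carry on to the product end of the stretch and look at the same two bonds once again, where the ring of the product is almost in hand: at 99% of the stretch of the path in which the bonds change the electronic energy at B3LYP-D3(BJ)/def2-SVP in the gas phase is 9.3 kcal/mol below the complex of the two partners, with C5-C1 at 1.67 Å (bond order 0.89), C7-O9 at 1.36 Å (1.02). One question is left, the overall shape of the path. The blind forecast that the path would run in one stage holds: along the path the bonds change in one stage.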